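In `CC/[C:1]([CH:4]=[CH2:3])=[CH:5]/[C:8](C)=[C:2]=O>>CC[C:1]1=[CH:4][CH2:3][C:2](=O)[C:8](C)=[CH:5]1`, the reacting atoms are C2, the central carbon of the ketene group and the one that carries its oxygen, and C3, the methylene end of the vinyl group. Next to C2 stands C8, which bears a methyl group; next to C3 stands C4, and the ethyl group sits on C1, the neighbouring carbon of C4. The step drawn here, read from left to right, is a six-electron ring closure of a dienylketene to a cyclohexa-2,4-dienone. The reactant, `[CH2:3]=[CH:4]/[C:1](=[CH:5]\[C:8](C)=[C:2]=O)CC`, is an open chain in which C3, C4, C1, C5, C8 and C2 run in that order, with double bonds at C4-C3, C5-C1 and C2-C8 and a further double bond from C2 to the oxygen. The product, `CC[C:1]1=[CH:4][CH2:3][C:2](=O)[C:8](C)=[CH:5]1`, is a six-membered ring of those same carbons, with a ketone at C2 and a methylene group at C3. The one new bond between atoms is C2-C3, which closes the ring. No connection between two atoms is gone; the remaining changes are changes of bond order. C4-C3 drops to a single bond, C5-C1 drops to a single bond, and C2-C8 drops to a single bond. C1-C4 rises to a double bond, and C8-C5 rises to a double bond. Each reaction energy is the difference between the reactant and the product, each at its lowest located minimum: what the product side has, less what the reactant side has; throughout this class one molecule becomes another; a single level serves throughout, B3LYP-D3(BJ)/def2-SVP in the gas phase, for geometries and harmonic frequencies too; each species counts as an ideal gas at 1 atm, 298.15 K. This step's reaction energy: -32.1 kcal/mol in electronic energy, -29.2 kcal/mol in free energy; the correction is +2.9 kcal/mol. The correction splits into +0.7 kcal/mol from zero-point energy and thermal enthalpy and +2.2 kcal/mol from the entropy term. Class aside, over 14,077 computed steps in which one molecule becomes another, none larger than 26 non-hydrogen atoms, around a median of 0.0 kcal/mol, four in five of the corrections lie from -1.7 kcal/mol to +2.8 kcal/mol; a step of an unknown class can go by its electronic reaction energy alone, give or take 2.8 kcal/mol. Counting this class alone, 127 steps give a median correction of +3.4 kcal/mol, four in five between +2.6 kcal/mol and +4.3 kcal/mol; this step lies inside that range. The reaction energy in free energy of a further step of this class is estimated by its electronic reaction energy plus 3.4 kcal/mol, the margin being 0.9 kcal/mol, as far as that range reaches from the median; the two margins come from how far the corrections scatter; the error of the level itself is in neither. Here the rule by the count of molecules leaves -32.1 kcal/mol as it stands, and the calculation gives -29.2 kcal/mol: a gap of 2.9 kcal/mol, outside that rule's margin of 2.8 kcal/mol. With the class's median instead, -32.1 kcal/mol plus 3.4 kcal/mol makes -28.7 kcal/mol, 0.5 kcal/mol away from the computed -29.2 kcal/mol, inside the class's margin of 0.9 kcal/mol; of the two the class's rule lands nearer.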